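The bonds that have to be made and broken carry their atom labels in `C/[CH:1]=[CH:7]/[CH:4]=[CH2:6].CC1(C)CC(C)(C)[C:3]1=[S:9]>>CC1(C)CC(C)(C)[C:3]12[CH2:6][CH:4]=[CH:7][C@@H:1](C)[S:9]2`. The step drawn here, read from left to right, is a hetero-Diels-Alder reaction of a diene with a thiocarbonyl compound. Two bonds form, C6-C3 and C1-S9. The diene `[CH2:6]=[CH:4]/[CH:7]=[CH:1]/C` is a chain of four carbons, C1, C7, C4 and C6, with the double bonds C7-C1 and C6-C4 joined through the single bond C4-C7. C6 is its unsubstituted methylene end, and C1, its other end, bears a methyl group and a hydrogen. The thiocarbonyl compound `CC1(C)CC(C)(C)[C:3]1=[S:9]` has C3 doubly bonded to S9, and C3 is a member of a four-membered carbon ring. Both ring neighbours of C3 bear two methyl groups, and a methylene links those two carbons. C3-S9 drops to a single bond, C7-C1 and C6-C4 each drop to a single bond, and C4-C7 rises to a double bond. New in the product `C[C@@H:1]1[CH:7]=[CH:4][CH2:6][C:3]2([S:9]1)C(C)(C)CC2(C)C` is a six-membered ring containing sulfur: C3 is now a spiro centre bearing S9 and C6, and C1 a stereocentre bearing S9, its methyl group and a hydrogen. On geometries from B3LYP-D3(BJ)/def2-SVP throughout: electronic energies in the gas phase, with barriers from the separated molecules. 25.4 kcal/mol at B3LYP/def2-SVP, 12.7 kcal/mol at B3LYP-D3(BJ)/def2-SVP: this step's barrier moves by -12.7 kcal/mol between the two. In its class the 148 steps computed alike have a median move of -12.4 kcal/mol; eight of ten are found in the span from -14.7 kcal/mol to -9.6 kcal/mol: this step lies inside that span. The barrier at B3LYP-D3(BJ)/def2-SVP of a next step computed alike is estimated by its barrier at B3LYP/def2-SVP with the class's median added, give or take 2.8 kcal/mol: among the steps counted the allowance covered eight of ten or more. If nothing is added, this step's barrier at B3LYP/def2-SVP is 12.7 kcal/mol off the one at B3LYP-D3(BJ)/def2-SVP; the median puts the sum at 13.0 kcal/mol, a distance of 0.3 kcal/mol: within the allowance. This step is one of the 148 steps counted.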